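Start with what sits where on the two partners, `c1ccc([N-:6][N+:7]#[CH:4])cc1` and `COC(=O)[CH:2]=[CH2:1]`. In the phenyl partner, C4 is a carbon end carrying one hydrogen and bonded to N7. N7 has the formal positive charge and is bonded to N6, the other end, which has the formal negative charge and the phenyl group. In the ester partner, C2 carries the ester group and one hydrogen, and C1 is a methylene end joined to C2 by the double bond. So N6 and C2 are the reacting atoms that bear a group, while C4 and C1 carry hydrogen alone.

The two ends of one partner can meet the two ends of the other in two ways, and each way closes a ring of five atoms. One pairing, the substituted carbon at carbon path, is `c1ccc([N-:6][N+:7]#[CH:4])cc1.COC(=O)[CH:2]=[CH2:1]>>COC(=O)[C@H:2]1[CH:4]=[N:7][N:6](c2ccccc2)[CH2:1]1`: C4-C2 forms and N6-C1 forms. The other pairing, the substituted carbon at nitrogen path, is `c1ccc([N-:6][N+:7]#[CH:4])cc1.COC(=O)[CH:2]=[CH2:1]>>COC(=O)[C@H:2]1[N:6](c2ccccc2)[N:7]=[CH:4][CH2:1]1`: C4-C1 forms and N6-C2 forms. In each product the old double bond C2-C1 drops to a single bond, and the old triple bond C4-N7 drops to a double bond. Reading the rings off the drawings, C2 has C4 as a neighbour in one product and N6 as a neighbour in the other.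

The forecaster reasoned that the occupied frontier orbital of the phenyl partner would be concentrated on C4. It reasoned that C4 would be the more nucleophilic end. The empty frontier orbital of the ester partner was expected to be largest on C1, with C2 the less electrophilic site. The forecaster reasoned that joining C4 to C1 would pair the most nucleophilic atom with the most electrophilic one. Joining C4 to C2 would be a worse orbital match. The forecaster expected that the substituted carbon at nitrogen path would have the lower barrier, and it guessed a size for the gap.

Now the energies: what follows is electronic energy at ωB97M-V/def2-TZVP on geometries from B3LYP-D3(BJ)/def2-SVP in the gas phase, with each barrier counted from the separated molecules, wherever nothing else is named. On the ordering of the two paths: the blind forecast that the substituted carbon at nitrogen path would have the lower barrier holds: the barrier in electronic energy above the separated molecules at ωB97M-V/def2-TZVP//B3LYP-D3(BJ)/def2-SVP in the gas phase on the substituted carbon at nitrogen path, -0.3 kcal/mol, is lower than that on the substituted carbon at carbon path, 3.4 kcal/mol. The blind forecast of 2.5 kcal/mol for the gap by which the substituted carbon at nitrogen path would lie below the other, both barriers taken in electronic energy above the separated molecules at ωB97M-V/def2-TZVP//B3LYP-D3(BJ)/def2-SVP in the gas phase, came out 1.2 kcal/mol too small, which counts as a hit.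

Next, walk out to the saddle points. At both of them the reacting atoms form a ring of five atoms, and the carbonyl group on C2 is s-cis. One optimised structure has C4-C2 at 2.35 Å and N6-C1 at 2.33 Å at the transition state of the substituted carbon at carbon path. The other has C4-C1 at 2.27 Å and N6-C2 at 2.66 Å at the transition state of the substituted carbon at nitrogen path.

Time to write the outcome down plainly. Of the two, the substituted carbon at nitrogen path is favoured over the substituted carbon at carbon path, of the paths computed. In numbers, The barrier in electronic energy above the separated molecules at ωB97M-V/def2-TZVP//B3LYP-D3(BJ)/def2-SVP in the gas phase of the substituted carbon at carbon path lies 3.7 kcal/mol above that of the substituted carbon at nitrogen path.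

For the next question, by bond order is meant the Wiberg bond order in the IAO basis, at B3LYP-D3(BJ)/def2-SVP. How far have the two forming bonds come at each saddle point? Set side by side, the mean share of their change in bond order that the two forming bonds have made at the transition state of the substituted carbon at nitrogen path, 18%, and that at the transition state of the substituted carbon at carbon path, 23%, are about the same. And how evenly does each pair of bonds go? The synchronicity at the transition state of the substituted carbon at carbon path, 0.98, is larger than that at the transition state of the substituted carbon at nitrogen path, 0.64. Looking closer at one pair, at the transition state of the substituted carbon at carbon path, N6-C1 and C4-C2 are about equally far along. As to where on the way from partners to ring the saddle points stand, the transition state is early in both paths.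

What about the far side of each path, the finished rings? The reaction energy in electronic energy between the separate, relaxed molecules of the two sides at ωB97M-V/def2-TZVP//B3LYP-D3(BJ)/def2-SVP in the gas phase on the substituted carbon at nitrogen path, -66.9 kcal/mol, and that on the substituted carbon at carbon path, -67.0 kcal/mol, are about the same. For my later self, one last pair of barriers to keep beside the others: the barrier in electronic energy above the separated molecules at B3LYP-D3(BJ)/def2-SVP in the gas phase on the substituted carbon at nitrogen path, -5.0 kcal/mol, is lower than that on the substituted carbon at carbon path, 0.1 kcal/mol.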